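Which bonds have to be made and broken when `C[C@@:8]1(C(F)(F)F)[CH2:5][O:7][C:1]1=O>>C[C:8](C(F)(F)F)=[CH2:5].O=[C:1]=[O:7]` runs from left to right, and what barrier does this step carry?

The step drawn here, read from left to right, is a loss of carbon dioxide from a beta-lactone ([2+2] cycloreversion to an alkene).

The bonds to break are C8-C1 and C5-O7, and no bond forms between atoms that are apart in the reactant. C8-C5 rises to a double bond, and O7-C1 rises to a double bond. In the reactant `C[C@@:8]1(C(F)(F)F)[CH2:5][O:7][C:1]1=O`, the atoms C8, C5, O7 and C1 make up a four-membered ring. C8-C1 and C5-O7 are opposite sides of that ring and share no atom; C8-C5 and O7-C1 are the other two sides. C8 is a quaternary stereocentre: outside the ring it carries a methyl group and a trifluoromethyl group, and inside the ring it is joined to the methylene carbon C5 and the carbonyl carbon C1. C5 bears two hydrogens and links C8 to the ring oxygen O7. O7 stands between C5 and C1, and C1 also carries the unlabelled carbonyl oxygen. No hydrogen changes its place, and no bond within the methyl or trifluoromethyl group changes. All the species are neutral, with no formal charge on any atom.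

The ring is gone in the products. The alkene `[CH2:5]=[C:8](C)C(F)(F)F` has a new double bond between C8 and the methylene end C5, and C8 is not a stereocentre there. In the carbon dioxide `O=[C:1]=[O:7]`, C1 is doubly bonded to O7 and to the former carbonyl oxygen.

Barriers from the reactant at its lowest located minimum, in electronic energy, in the gas phase, on geometries optimised at B3LYP-D3(BJ)/def2-SVP. At M06-2X/def2-TZVP this step's barrier is 45.2 kcal/mol, at ωB97M-V/def2-TZVP 44.1 kcal/mol: a move by -1.1 kcal/mol. Among the 167 steps of its class computed alike the median move is -0.6 kcal/mol; between -1.2 kcal/mol and 0.0 kcal/mol lie eight of ten: this step lies inside that span. What to allow for on a next step of this class computed alike: 0.6 kcal/mol around the barrier at M06-2X/def2-TZVP with the class's median added, as in eight of ten or more of these steps. For this step too the sum came within the allowance: 44.6 kcal/mol, 0.5 kcal/mol from its barrier at ωB97M-V/def2-TZVP; without the median added the miss is 1.1 kcal/mol; this step is one of the 167 steps counted.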